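Question: how high is the barrier of the cycloaddition `C[C:5](=[CH2:3])[C:7](C)=[O:2].C1C[CH:8]=[CH:9]O1>>C[C:5]1=[C:7](C)[O:2][C@H:8]2CCO[C@H:9]2[CH2:3]1`, and what does the answer depend on?

Read the drawn structures. In `[CH2:3]=[C:5](C)[C:7](C)=[O:2]` the carbonyl carbon C7 bears a methyl group and the oxygen O2; its neighbour C5 bears a second methyl group and the methylene end C3. In `[CH:8]1=[CH:9]OCC1` the double bond C9-C8 lies in a ring of five atoms, and C9 is joined to the ring oxygen. C3-C9 forms and O2-C8 forms, giving `C[C:5]1=[C:7](C)[O:2][C@H:8]2CCO[C@H:9]2[CH2:3]1`. C5-C7 rises to a double bond, while C3-C5, C7-O2 and C9-C8 each drop to a single bond. At the transition state the reacting atoms form a ring of six atoms, endo.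

The forecaster reasoned that the carbonyl oxygen makes the four-atom partner electron poor, and that the ring oxygen makes the other double bond electron rich. It reasoned that both methyl groups push electron density into the four-atom unit and hamper the approach, so the barrier should exceed that of unsubstituted partners. For the reaction energy the forecaster argued that three pi bonds are traded for two sigma bonds and a new double bond, and that giving up the strong carbonyl pi bond should limit the energy released.

A convention comes before any energy: what follows is electronic energy at ωB97M-V/def2-TZVP on geometries from B3LYP-D3(BJ)/def2-SVP in the gas phase wherever nothing else is named, with each barrier counted from the separated molecules. For the saddle point the calculation finds a barrier in electronic energy above the separated molecules at ωB97M-V/def2-TZVP//B3LYP-D3(BJ)/def2-SVP in the gas phase that comes to 29.2 kcal/mol. On this height, the blind forecast of 22.0 kcal/mol for the barrier in electronic energy above the separated molecules at ωB97M-V/def2-TZVP//B3LYP-D3(BJ)/def2-SVP in the gas phase lies 7.2 kcal/mol under the calculated value. The product side shows a -26.7 kcal/mol reaction energy in electronic energy between the separate, relaxed molecules of the two sides at ωB97M-V/def2-TZVP//B3LYP-D3(BJ)/def2-SVP in the gas phase. The blind forecast of -20.0 kcal/mol for the reaction energy in electronic energy between the separate, relaxed molecules of the two sides at ωB97M-V/def2-TZVP//B3LYP-D3(BJ)/def2-SVP in the gas phase lies 6.7 kcal/mol over the calculated value.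

Now the kind of energy. With vibrations at rest included, going from electronic energy to electronic energy with zero-point energy at B3LYP-D3(BJ)/def2-SVP in the gas phase raises the barrier, counted from the separated molecules, by 1.2 kcal/mol. The enthalpy of activation is the difference in heat content between the saddle point and the starting point, thermal energy included. For it, going from electronic energy to enthalpy at B3LYP-D3(BJ)/def2-SVP in the gas phase moves the barrier, counted from the separated molecules, by 0.4 kcal/mol, which counts as about the same. For the free energy, going from electronic energy to free energy (low modes after Grimme, 1 atm) at B3LYP-D3(BJ)/def2-SVP in the gas phase raises the barrier, counted from the separated molecules, by 14.9 kcal/mol. Changing the standard state leaves a barrier in free energy (low modes after Grimme, 1 M) above the separated molecules at ωB97M-V/def2-TZVP//B3LYP-D3(BJ)/def2-SVP in the gas phase that comes to 42.2 kcal/mol.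

Finally the starting point of the count. The two partners form a complex, and from there the same saddle point has a barrier in electronic energy above the complex of the two partners at ωB97M-V/def2-TZVP//B3LYP-D3(BJ)/def2-SVP in the gas phase that comes to 33.8 kcal/mol.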